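I start with the drawing: `C[C:4](C)(/[CH:5]=[CH:7]/c1cc(F)cc(F)c1)[S:6][C:9]#[N:2]>>C[C:4](C)=[CH:5][C@H:7](c1cc(F)cc(F)c1)[N:2]=[C:9]=[S:6]`. C4 carries two methyl groups and S6. C7 carries the difluorophenyl ring. C5 sits between them, joined to C7 by a double bond. S6 is bonded to C9, and C9 is joined to N2 by a triple bond. I commit to that reading.

Now the bonds. N2-C7 forms and S6-C4 breaks. C5-C7 drops to a single bond, N2-C9 drops to a double bond, and C4-C5 and S6-C9 rise to double bonds.

As drawn, from left to right, this step is a [3,3]-sigmatropic rearrangement of an allylic cyanate or thiocyanate to an isocyanate or isothiocyanate.

What would one expect from these structures? The forecaster reasoned that C4, C5, C7, N2, C9 and S6 would form one cyclic array. A single transition state should then carry the step in one stage. The forecaster argued that the tertiary centre at C4 would make S6-C4 long and weak. It reasoned that the two methyl groups would stabilise the positive charge developing at C4. The forecaster thought that nitrogen attack at C7 would disrupt conjugation with the ring, and that the electron-poor ring would make C7 reluctant. So S6-C4 should change before N2-C7. The transition state should stand central, midway between reactant and product. The forecaster judged that the weak bond and a downhill drive would ease the barrier.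

Time to walk the path. For the energies I fix one convention: what follows is electronic energy at B3LYP-D3(BJ)/def2-SVP in the gas phase, with each barrier counted from the minimum at the reactant end of the path, wherever nothing else is named. For the bonds I fix another: by bond order is meant the Wiberg bond order in the IAO basis.

How many stages does the path take? The blind forecast that the path would run in one stage holds: the path runs in one stage.

The two bonds to watch are N2-C7 and S6-C4. Once 26% of the stretch of the path in which the bonds change lies behind, the electronic energy at B3LYP-D3(BJ)/def2-SVP in the gas phase has come to 10.0 kcal/mol above the minimum at the reactant end of the path; N2-C7 measures 2.67 Å (bond order 0.06), S6-C4 measures 2.44 Å (0.48).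

Which of the two bonds moves sooner? The blind forecast that S6-C4 would change before N2-C7 along the path holds: along the path S6-C4 changes before N2-C7. I want the midpoint of each. S6-C4 is half changed at 30% of the stretch of the path in which the bonds change, and N2-C7 is half changed at 76% of that stretch.

Where does the transition state lie? 63% of that stretch lies before the transition state.

And how balanced are the two bonds at that spot? The blind forecast that the transition state would be central holds: at the transition state the two forming and breaking bonds stand, on average, at 56% of their change in bond order; under 40% counts as early and over 60% as late, so it is central; the per cent of the stretch measures something else, the place on the way.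

How high is the climb? The calculation gives a barrier that comes to 23.7 kcal/mol in electronic energy above the minimum at the reactant end of the path at ωB97M-V/def2-TZVP//B3LYP-D3(BJ)/def2-SVP in the gas phase. Beside it stands a barrier that comes to 14.6 kcal/mol in electronic energy above the minimum at the reactant end of the path at B3LYP-D3(BJ)/def2-SVP in the gas phase. The blind forecast of 21.0 kcal/mol for the barrier in electronic energy above the minimum at the reactant end of the path at B3LYP-D3(BJ)/def2-SVP in the gas phase turned out 6.4 kcal/mol too high.

I go on along the path and return to N2-C7 and S6-C4. Once 99% of the stretch of the path in which the bonds change lies behind, the electronic energy at B3LYP-D3(BJ)/def2-SVP in the gas phase has come to 2.7 kcal/mol above the minimum at the reactant end of the path; N2-C7 measures 1.52 Å (bond order 0.87), S6-C4 measures 3.22 Å (0.01).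

At 99% of that stretch the path is not yet at its end: the energy there lies 10.6 kcal/mol above the minimum at the product end of the path. The step closes with a -7.9 kcal/mol reaction energy in electronic energy between the minima at the two ends of the path at B3LYP-D3(BJ)/def2-SVP in the gas phase. On the same geometries the more reliable ωB97M-V/def2-TZVP gives this step a reaction energy of -1.8 kcal/mol.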